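Which groups sit at the reacting atoms of `COC(=O)C[C:3]#[C:7][C:5](C)(C)[O:6][S:1]C>>COC(=O)C[C:3](=[C:7]=[C:5](C)C)[S@:1](C)=[O:6]`? C5 carries two methyl groups and O6, O6 is joined to S1, and S1 carries a methyl group. C3 and C7 share the triple bond, and C3 carries a methylene group bonded to the ester group.

As drawn, from left to right, this step is a [2,3]-sigmatropic rearrangement of a propargylic sulfenate to an allenyl sulfoxide.

Which bonds have to change? C3-S1 forms and C5-O6 breaks. C7-C5 rises to a double bond, O6-S1 rises to a double bond, and C3, C7 and C5 end as an allene. At the transition state the reacting atoms form a ring of five atoms.

What can be said of the barrier from the structures alone? The forecaster reasoned that the two methyl groups on C5 would stabilise positive character at the breaking bond. The forecaster thought the sulfur lone pair nucleophilic toward C3. It reasoned that the methylene group on C3 should leave the alkyne electronically ordinary. The barrier should stay below that of a stepwise ionisation.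

And the energy of the whole step? The forecaster argued that a weak sulfur-oxygen single bond would give way to a strong sulfur-oxygen double bond and a new carbon-sulfur bond. The allene should cost little in exchange for the alkyne. The step should then release energy overall.

How high is the barrier? Unless something else is named, barriers are counted from the reactant at its lowest located minimum and given in electronic energy, in the gas phase, at ωB97M-V/def2-TZVP//B3LYP-D3(BJ)/def2-SVP. The calculation gives a barrier that comes to 21.2 kcal/mol in electronic energy above the reactant at its lowest located minimum at ωB97M-V/def2-TZVP//B3LYP-D3(BJ)/def2-SVP in the gas phase. The blind forecast of 19.0 kcal/mol for the barrier in electronic energy above the reactant at its lowest located minimum at ωB97M-V/def2-TZVP//B3LYP-D3(BJ)/def2-SVP in the gas phase proved 2.2 kcal/mol too low.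

From where else can the count start? The path itself offers a barrier that comes to 20.8 kcal/mol in electronic energy above the minimum at the reactant end of the path at ωB97M-V/def2-TZVP//B3LYP-D3(BJ)/def2-SVP in the gas phase.

What do other levels say on the same structures? On the geometries optimised at B3LYP-D3(BJ)/def2-SVP, the saddle point's and those of the minima on both sides, the barrier in electronic energy above the reactant at its lowest located minimum in the gas phase comes to 19.1 kcal/mol at B3LYP-D3(BJ)/def2-SVP, 17.6 kcal/mol at B3LYP-D3(BJ)/6-31G(d), 13.2 kcal/mol at B3LYP-D3(BJ)/def2-TZVP, 25.8 kcal/mol at M06-2X/6-311+G(d,p) and 21.2 kcal/mol at ωB97M-V/def2-TZVP. Three of these values can be set against the value at the level of the geometry. For the first of the three, in electronic energy in the gas phase, the change from B3LYP-D3(BJ)/def2-SVP to B3LYP-D3(BJ)/6-31G(d)//B3LYP-D3(BJ)/def2-SVP lowers the barrier, counted from the reactant at its lowest located minimum, by 1.5 kcal/mol. For the second, in electronic energy in the gas phase, the change from B3LYP-D3(BJ)/def2-SVP to B3LYP-D3(BJ)/def2-TZVP//B3LYP-D3(BJ)/def2-SVP lowers the barrier, counted from the reactant at its lowest located minimum, by 5.9 kcal/mol. For the third, in electronic energy in the gas phase, the change from B3LYP-D3(BJ)/def2-SVP to M06-2X/6-311+G(d,p)//B3LYP-D3(BJ)/def2-SVP raises the barrier, counted from the reactant at its lowest located minimum, by 6.7 kcal/mol.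

What does a surrounding medium do? At B3LYP-D3(BJ)/def2-SVP, in electronic energy, a conductor-like polarizable continuum model of acetonitrile in place of the gas phase moves the barrier, counted from the reactant at its lowest located minimum, by 0.2 kcal/mol: the two values count as about the same, and at B3LYP-D3(BJ)/def2-SVP, in electronic energy, the SMD (solvation model based on density) continuum model of acetonitrile in place of the gas phase moves the barrier, counted from the reactant at its lowest located minimum, by 0.2 kcal/mol: the two values count as about the same. With the second solvent, at B3LYP-D3(BJ)/def2-SVP, in electronic energy, a conductor-like polarizable continuum model of toluene in place of the gas phase moves the barrier, counted from the reactant at its lowest located minimum, by 0.1 kcal/mol: the two values count as about the same, and at B3LYP-D3(BJ)/def2-SVP, in electronic energy, the SMD (solvation model based on density) continuum model of toluene in place of the gas phase moves the barrier, counted from the reactant at its lowest located minimum, by 0.1 kcal/mol: the two values count as about the same.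

Where does the step lead? The path has a -1.4 kcal/mol reaction energy in electronic energy between the minima at the two ends of the path at ωB97M-V/def2-TZVP//B3LYP-D3(BJ)/def2-SVP in the gas phase. It also has a 6.3 kcal/mol reaction energy in electronic energy between the minima at the two ends of the path at B3LYP-D3(BJ)/def2-SVP in the gas phase. The step has a -3.3 kcal/mol reaction energy in electronic energy between the reactant and the product, each at its lowest located minimum at ωB97M-V/def2-TZVP//B3LYP-D3(BJ)/def2-SVP in the gas phase. The blind forecast of -24.0 kcal/mol for the reaction energy in electronic energy between the reactant and the product, each at its lowest located minimum at ωB97M-V/def2-TZVP//B3LYP-D3(BJ)/def2-SVP in the gas phase proved 20.7 kcal/mol too low.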